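Five atoms make up the ring in which the bonds change, and the drawn reaction names them: `[CH2:1]=[N+:6]=[N-:8].CCS(=O)(=O)[C:2]#[N:9]>>CCS(=O)(=O)[C:2]1=[N:9][N:8]=[N:6][CH2:1]1`. The step drawn here, read from left to right, is a 1,3-dipolar cycloaddition of a diazo compound to a nitrile.

In the diazo compound `[CH2:1]=[N+:6]=[N-:8]`, the chain runs from the methylene carbon C1 through N6, which bears the formal positive charge, to the terminal N8, which bears the formal negative charge. The nitrile `CCS(=O)(=O)[C:2]#[N:9]` carries an ethylsulfonyl group on C2, and C2 is joined to N9 by a triple bond. In the product `CCS(=O)(=O)[C:2]1=[N:9][N:8]=[N:6][CH2:1]1` a five-membered ring stands closed: C2 is bonded to C1 and N9, N9 to N8, N8 to N6, and N6 to C1. Two bonds form, C1-C2 and N8-N9. C1-N6 drops to a single bond, and C2-N9, triple in the nitrile, is drawn double in the ring. Between N6 and N8 the drawing shows a double bond on both sides of the arrow. C1 keeps its two hydrogens, the ethylsulfonyl group stays on C2, and the product carries no formal charges. Two new bonds have to close one ring, and the drawing alone leaves open how they share the path.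

What follows is electronic energy at B3LYP-D3(BJ)/def2-SVP in the gas phase wherever nothing else is named, with each barrier counted from the complex of the two partners. The bond orders are of Wiberg's kind, in the IAO basis.

On the computed path the two distances to watch are C1-C2 and N8-N9: at 2% of the stretch of the path in which the bonds change the electronic energy at B3LYP-D3(BJ)/def2-SVP in the gas phase is 2.2 kcal/mol above the complex of the two partners, with C1-C2 at 2.50 Å (bond order 0.11), N8-N9 at 2.84 Å (0.05). Where does the transition state lie? The transition state comes at 31% of the stretch of the path in which the bonds change. The two forming bonds have made 28% of their change in bond order at the transition state, on average: by that measure (under 40% early, over 60% late) it is early; where it lies on the way, in per cent of the stretch, is another measure. How high is it? The calculation gives a 6.1 kcal/mol barrier in electronic energy above the complex of the two partners at B3LYP-D3(BJ)/def2-SVP in the gas phase. Right beside it stands an 8.9 kcal/mol barrier in electronic energy above the complex of the two partners at ωB97M-V/def2-TZVP//B3LYP-D3(BJ)/def2-SVP in the gas phase.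

C1 and C2 meet at one end of the ring, N8 and N9 at the other. Do C1-C2 and N8-N9 change together or one after the other? Along the path C1-C2 changes before N8-N9. How far apart along the path do the two bonds reach their midpoints? C1-C2 is half changed at 35% of the stretch of the path in which the bonds change, and N8-N9 is half changed at 68% of that stretch. The path has a single stage.

The atoms to read once more are C1 and C2, then N8 and N9: at 74% of the stretch of the path in which the bonds change the electronic energy at B3LYP-D3(BJ)/def2-SVP in the gas phase is 6.8 kcal/mol below the complex of the two partners, with C1-C2 at 1.54 Å (bond order 0.91), N8-N9 at 2.00 Å (0.57). At 74% of that stretch the path is not yet at its end: the energy there lies 9.2 kcal/mol above the minimum at the product end of the path. The step has a -16.0 kcal/mol reaction energy in electronic energy between the minima at the two ends of the path at B3LYP-D3(BJ)/def2-SVP in the gas phase.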